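Let us start with what is drawn. The first partner, `[CH:2]#[N+:6][O-:4]`, is a chain of three heavy atoms: C2 carries one hydrogen, N6 the formal positive charge, O4 the formal negative one. The second, `[CH2:7]=[CH:1]C(=O)OC(C)C`, has a terminal methylene C7 joined to C1, and C1 bears the isopropyl ester group. In the product `CC(C)OC(=O)[C@@H:1]1[CH2:7][CH:2]=[N:6][O:4]1` we find two new bonds, C2-C7 and O4-C1. The ring as drawn has five members, and the ester group sits on the carbon next to the ring oxygen. The reacting atoms form a ring of five at the saddle point, and the path we look at is the one with the ester carbonyl group s-cis to the reacting C1-C7 double bond.

What would we say with no computer at hand? The forecaster reasoned that trading a pi bond and the linear dipole for two sigma bonds should release a great deal of energy. The forecaster argued that the conjugated ester group would speed the addition relative to a plain alkene. It reasoned that the lone hydrogen on the dipole carbon should cost next to nothing on approach, so the climb was expected to be low for a cycloaddition.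

Now we need a convention: energies are given in electronic energy at ωB97M-V/def2-TZVP//B3LYP-D3(BJ)/def2-SVP in the gas phase, unless something else is named, and a barrier is counted from the separated molecules. For the saddle point the calculation gives a barrier in electronic energy above the separated molecules at ωB97M-V/def2-TZVP//B3LYP-D3(BJ)/def2-SVP in the gas phase that comes to 11.3 kcal/mol. The blind forecast of 10.0 kcal/mol for the barrier in electronic energy above the separated molecules at ωB97M-V/def2-TZVP//B3LYP-D3(BJ)/def2-SVP in the gas phase lies 1.3 kcal/mol under the calculated value and counts as a hit. On the other side of the hill, the blind forecast of -50.0 kcal/mol for the reaction energy in electronic energy between the separate, relaxed molecules of the two sides at ωB97M-V/def2-TZVP//B3LYP-D3(BJ)/def2-SVP in the gas phase lies 3.4 kcal/mol under the calculated value.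

That first number is one of several we can write for the same saddle point, so we walk along the kinds of energy. With the vibrations at rest counted in, going from electronic energy to electronic energy with zero-point energy at B3LYP-D3(BJ)/def2-SVP in the gas phase raises the barrier, counted from the separated molecules, by 1.5 kcal/mol. One step on, going from electronic energy to enthalpy at B3LYP-D3(BJ)/def2-SVP in the gas phase moves the barrier, counted from the separated molecules, by 0.5 kcal/mol, which counts as about the same. The free energy of activation is the difference in free energy between the saddle point and the starting molecules, the quantity that enters the rate expression of transition state theory. On the board we then write a barrier in free energy (harmonic, 1 atm) above the separated molecules at ωB97M-V/def2-TZVP//B3LYP-D3(BJ)/def2-SVP in the gas phase that comes to 23.5 kcal/mol. If the low modes are handled differently, we have a barrier in free energy (low modes after Grimme, 1 atm) above the separated molecules at ωB97M-V/def2-TZVP//B3LYP-D3(BJ)/def2-SVP in the gas phase that comes to 24.1 kcal/mol. Changing the standard state as well leaves us with a barrier in free energy (low modes after Grimme, 1 M) above the separated molecules at ωB97M-V/def2-TZVP//B3LYP-D3(BJ)/def2-SVP in the gas phase that comes to 22.2 kcal/mol.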